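What sits on the reacting atoms? The drawing has to answer that first: `C[C@@:6]1([CH:3]=O)[CH:7]=[CH:2][CH:1]=[C:4]1CC#N>>C[C:6]1=[CH:7][CH:2]=[CH:1][C@:4]1(CC#N)[CH:3]=O`. On the left, C6 is the one saturated carbon of a five-membered ring, and it carries a methyl group and the formyl carbon C3. Its ring neighbour C4 is an alkene carbon bearing a cyanomethyl group. On the right, C4 carries the formyl group and the cyanomethyl group, and C6 is an alkene carbon with the methyl group. So C3-C4 forms and C3-C6 breaks, while C6-C7 and C1-C2 rise to double bonds and C4-C1 and C2-C7 drop to single bonds.

The step drawn here, read from left to right, is a [1,5]-sigmatropic shift of an acyl group around a cyclopentadiene ring.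

What could be said of the height from these structures alone? The forecaster reasoned that formyl would be a mobile migrating group. It expected the carbonyl pi system to overlap with the ring pi system in the bridging geometry. That overlap should put the barrier below that of a plain alkyl shift. The forecaster judged that the cyanomethyl group would matter little electronically. And the balance of the two sides? The forecaster reasoned that the methyl group would stabilise an alkene carbon better than the cyanomethyl group would. It reasoned that the cyanomethyl group would be less destabilising on the saturated carbon. It expected the product to be favoured.

What has to be fixed before a number means anything? Energies are given in electronic energy at ωB97M-V/def2-TZVP//B3LYP-D3(BJ)/def2-SVP in the gas phase, unless something else is named, and a barrier is counted from the reactant at its lowest located minimum. How high, then, is the saddle point? The calculation arrives at a barrier of 14.0 kcal/mol in electronic energy above the reactant at its lowest located minimum at ωB97M-V/def2-TZVP//B3LYP-D3(BJ)/def2-SVP in the gas phase. The blind forecast of 19.0 kcal/mol for the barrier in electronic energy above the reactant at its lowest located minimum at ωB97M-V/def2-TZVP//B3LYP-D3(BJ)/def2-SVP in the gas phase was 5.0 kcal/mol too high.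

But which barrier is meant? Zero-point energy is the first thing to ask about. Going from electronic energy to electronic energy with zero-point energy at B3LYP-D3(BJ)/def2-SVP in the gas phase moves the barrier, counted from the reactant at its lowest located minimum, by 0.8 kcal/mol, which counts as about the same. Next comes a barrier of 13.2 kcal/mol in electronic energy with zero-point energy above the reactant at its lowest located minimum at ωB97M-V/def2-TZVP//B3LYP-D3(BJ)/def2-SVP in the gas phase. And enthalpy? Going from electronic energy to enthalpy at B3LYP-D3(BJ)/def2-SVP in the gas phase lowers the barrier, counted from the reactant at its lowest located minimum, by 1.2 kcal/mol. That leaves a barrier of 12.8 kcal/mol in enthalpy above the reactant at its lowest located minimum at ωB97M-V/def2-TZVP//B3LYP-D3(BJ)/def2-SVP in the gas phase. What of free energy with every mode treated harmonically? Going from electronic energy to free energy (harmonic, 1 atm) at B3LYP-D3(BJ)/def2-SVP in the gas phase moves the barrier, counted from the reactant at its lowest located minimum, by 0.2 kcal/mol, which counts as about the same. The saddle point then stands at a barrier of 14.2 kcal/mol in free energy (harmonic, 1 atm) above the reactant at its lowest located minimum at ωB97M-V/def2-TZVP//B3LYP-D3(BJ)/def2-SVP in the gas phase. How much hangs on the low modes? Their treatment brings a barrier of 13.9 kcal/mol in free energy (low modes after Grimme, 1 atm) above the reactant at its lowest located minimum at ωB97M-V/def2-TZVP//B3LYP-D3(BJ)/def2-SVP in the gas phase.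

One choice remains. The standard state names the pressure or concentration at which every species is taken to stand, a gas pressure on one side and, for a dissolved species, a fixed concentration on the other. With the state switched, the harmonic treatment has a barrier of 14.2 kcal/mol in free energy (harmonic, 1 M) above the reactant at its lowest located minimum at ωB97M-V/def2-TZVP//B3LYP-D3(BJ)/def2-SVP in the gas phase. The low-mode treatment has a barrier of 13.9 kcal/mol in free energy (low modes after Grimme, 1 M) above the reactant at its lowest located minimum at ωB97M-V/def2-TZVP//B3LYP-D3(BJ)/def2-SVP in the gas phase.

Where does the step lead? The path has a reaction energy in electronic energy between the minima at the two ends of the path at B3LYP-D3(BJ)/def2-SVP in the gas phase that comes to -2.3 kcal/mol. It also has a reaction energy in electronic energy between the minima at the two ends of the path at ωB97M-V/def2-TZVP//B3LYP-D3(BJ)/def2-SVP in the gas phase that comes to -2.2 kcal/mol. The two sides show a reaction energy in electronic energy between the separate, relaxed molecules of the two sides at ωB97M-V/def2-TZVP//B3LYP-D3(BJ)/def2-SVP in the gas phase that comes to -1.3 kcal/mol. The blind forecast of -1.5 kcal/mol for the reaction energy in electronic energy between the separate, relaxed molecules of the two sides at ωB97M-V/def2-TZVP//B3LYP-D3(BJ)/def2-SVP in the gas phase was 0.2 kcal/mol too low, which counts as a hit.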